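Let us begin with the ring of atoms in which the bonds change, and for that you need the reaction as drawn: `CC(C)/[CH:2]=[S+:4]/[O-:3].C[Si](C)(C)[C:7]#[CH:9]>>CC(C)[C@@H:2]1[S:4][O:3][C:7]([Si](C)(C)C)=[CH:9]1`. Which atoms make up that ring? Three come from the sulfur-bearing molecule, the chain C2, S4 and O3, and two come from the alkyne, C7 and C9; at the transition state these reacting atoms form a ring of five atoms.

What does the sulfur-bearing molecule bring? C2 carries one hydrogen and the isopropyl group and is double-bonded to S4, and S4 carries O3. As drawn, S4 bears a formal positive charge and O3 a formal negative charge, and the two ends of this three-atom chain are C2 and O3. And the alkyne? C7 and C9 share a triple bond; C7 carries the trimethylsilyl group, and C9 is the terminal carbon with its hydrogen.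

How do the ends meet? You can read it off the product: C2 is joined to C9, and O3 is joined to C7. So C2-C9 forms and O3-C7 forms, and these are the two new bonds. Notice which way round this goes: the carbon end of the chain meets the alkyne carbon that bears hydrogen, and the oxygen end meets the alkyne carbon that bears silicon.

What becomes of the old multiple bonds? C2-S4 drops to a single bond, and the triple bond C9-C7 becomes a double bond, the one double bond of the new ring. The product has a ring of five atoms in the order C2, S4, O3, C7, C9, and it bears no formal charges. S4 keeps its two neighbours, C2 and O3, and C2, with its hydrogen, its isopropyl group, S4 and C9, is a stereocentre as drawn.

How high is the barrier for this step? Each number in a solvent rests on single points at the gas-phase geometries, in electronic energy at B3LYP-D3(BJ)/def2-SVP, and is set against the gas phase; the barrier is counted from the complex of the two partners; up to 0.5 kcal/mol counts as about the same. The calculation gives this step a barrier of 15.5 kcal/mol in the gas phase. For acetonitrile, the conductor-like model raises the barrier by 1.7 kcal/mol; SMD raises it by 1.1 kcal/mol. For toluene, the conductor-like model raises the barrier by 1.0 kcal/mol; SMD raises it by 0.3 kcal/mol: the second counts as about the same as in the gas phase. Acetonitrile leaves the barrier 0.7 kcal/mol above where toluene leaves it, both in the conductor-like model. Charges are IAO charges. The labelled atoms are C2, S4 and O3 of the chain and C7 and C9 of the alkyne, and at them C2-C9 and O3-C7 form, C2-S4 drops to a single bond and C9-C7 becomes a double bond. The labelled atoms bear 0.45 e less charge, whatever its sign, at the transition state than at the reactant end of the path. Take 100 steps computed alike whose labelled atoms bear over 0.10 e less charge, signs aside, at the transition state: acetonitrile in the conductor-like model lowers the barrier in 31 of them, leaves it about the same in 35 and raises it in 34; this step is among the 34 with the higher barrier; in SMD acetonitrile raises this step's barrier. This step's gas-phase barrier is better taken from ωB97M-V/def2-TZVP, which on the same geometries gives 23.1 kcal/mol.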